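What could the forecaster see, and what could it not? It saw the structures, the bonds that change and the question asked; it saw no number of the calculation. The step is `COC[N:1]([CH:9]=[O:2])[Si:4](C)(C)C>>COC/[N:1]=[CH:9]/[O:2][Si:4](C)(C)C`. Read from the left, Si4 carries three methyl groups and sits on N1. N1 also bears the methoxymethyl group and C9, and C9 carries a hydrogen and the double bond to O2. Read from the right, Si4 sits on O2 and N1-C9 is drawn double. So Si4-O2 forms and Si4-N1 breaks, while N1-C9 rises to a double bond and C9-O2 drops to a single bond. As drawn, from left to right, this step is a 1,3-shift of a silyl group from nitrogen to oxygen.

What has to be known? Three things: how high the barrier is, how long the two bonds at silicon are at the saddle point, and where that saddle point lies between the two ends of the path. From the structures alone, each answer could only be an expectation.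

The forecaster reasoned that silicon could expand its coordination. It pictured silicon as pentacoordinate at the transition state, with N1 and O2 in apical-like positions. The forecaster judged that the acute N1-Si4-O2 angle should cost energy, and that the affinity of silicon for oxygen should lower the barrier. With no catalyst involved, the forecaster expected a barrier of definite height from that balance. The forecaster reasoned that the two ends of the path would lie close in energy, so the transition state should be central. The forecaster expected both bonds at silicon to be stretched by a like amount beyond normal single bonds. It expected Si4-O2 to be the shorter of the two, since oxygen should be the smaller atom.

Energies come next, and they need a convention. What follows is electronic energy at ωB97M-V/def2-TZVP on geometries from B3LYP-D3(BJ)/def2-SVP in the gas phase wherever nothing else is named, with each barrier counted from the minimum at the reactant end of the path. How high is the climb out of `COCN(C=O)[Si](C)(C)C`? The calculation arrives at a barrier in electronic energy above the minimum at the reactant end of the path at ωB97M-V/def2-TZVP//B3LYP-D3(BJ)/def2-SVP in the gas phase that comes to 21.1 kcal/mol. Against that figure, the blind forecast of 24.0 kcal/mol for the barrier in electronic energy above the minimum at the reactant end of the path at ωB97M-V/def2-TZVP//B3LYP-D3(BJ)/def2-SVP in the gas phase lies 2.9 kcal/mol over the calculated value. And what of the far end of the path? The step to `COC/N=C/O[Si](C)(C)C` carries a reaction energy of 4.6 kcal/mol in electronic energy between the minima at the two ends of the path at ωB97M-V/def2-TZVP//B3LYP-D3(BJ)/def2-SVP in the gas phase. At this level the two ends lie further apart in energy than the forecaster expected.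

Does anything stand on the way between the two ends? The path runs in two stages through a single transition state, with no minimum between them.

What, then, does that one saddle point look like? The breaking bond starts from an Si4-N1 distance of 1.82 Å at the reactant end of the path. The optimised structure of the saddle point has an Si4-N1 distance of 2.08 Å at the transition state. The forecast of 2.05 Å for Si4-N1 is 0.03 Å shorter than the calculated value and counts as a hit. The forming bond is best read from the opposite end, with an Si4-O2 distance of 1.73 Å at the product end of the path. At the saddle point stands an Si4-O2 distance of 2.02 Å at the transition state. The forecast of 2.00 Å for Si4-O2 is 0.02 Å shorter than the calculated value and counts as a hit.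

Distances say where the atoms are, and the remaining questions concern electrons, which need a measure of their own: charges are IAO charges and bond orders are Wiberg bond orders in the IAO basis, at B3LYP-D3(BJ)/def2-SVP. Where does the charge sit? The migrating atom carries 1.19 e on Si4 at the reactant end of the path and 1.21 e on Si4 at the transition state. Its old partner has -0.45 e on N1 at the reactant end of the path and -0.38 e on N1 at the transition state. Its new partner has -0.47 e on O2 at the reactant end of the path and -0.51 e on O2 at the transition state.

What holds the atoms together at the saddle point? The two bonds at silicon come out with a bond order of 0.39 for Si4-O2 and a bond order of 0.42 for Si4-N1. The backbone between nitrogen and oxygen has a bond order of 1.54 for N1-C9 and a bond order of 1.37 for C9-O2.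

One question remains: where does the saddle point lie between the two ends? Si4-O2 stands at 56% of its change in bond order. In the same structure, Si4-N1 stands at 44% of its change in bond order. On average the two forming and breaking bonds stand at 50% of their change in bond order. The blind forecast that the transition state would be central holds: the saddle point is central.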